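`[Pd:4]([CH2:2][CH2:5]c1cccc(c1C)C(=O)Nc1ccccn1)([Br:6])<-[C:3]1N(c2c(C(C)C)cccc2C(C)C)C=CN1c1c(C(C)C)cccc1C(C)C`

Around Pd4 sit the carbene carbon C3, bromide Br6 and the alkyl carbon C2, whose neighbour C5 carries H5 and an aryl ring; that ring bears a methyl group and an amide leading to a pyridine.

`[Pd:4]([CH2:2][CH2:5]c1cccc(c1C)C(=O)Nc1ccccn1)([Br:6])<-[C:3]1N(c2c(C(C)C)cccc2C(C)C)C=CN1c1c(C(C)C)cccc1C(C)C>>[PdH:4]<-1(<-[C:3]2N(C=CN2c2c(cccc2C(C)C)C(C)C)c2c(cccc2C(C)C)C(C)C)(<-[CH2:2]=[CH:5]1c1cccc(c1C)C(Nc1ccccn1)=O)[Br:6]`

The change drawn is a beta-hydride elimination at palladium. The ligands of Pd4 at the start include a bis(diisopropylphenyl) imidazolylidene carbene and bromide. In the drawing Pd4-H5 forms while C5-H5 breaks; C5 joins Pd4 as part of the bound alkene. It is not drawn, but at the start H5 and C5 are already held by Pd4, an agostic contact. At the start C2 stands across Pd4 from C3, at the end the former H5 from Br6, and no rearranged form was computed. For this note, one method served throughout. The origin of both geometries and energies is OrbMol v2, which is a neural network potential.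

The forecast was made blind, from the kind of step, the drawing and a short note on the start, with no number in view. The forecaster took the start as an electron-poor palladium alkyl propped up by a strong agostic contact from C5-H5, with the carbene keeping other donors away. Much of the cost of bringing that hydrogen to the metal seemed already paid, which left only a short shift of H5 onto Pd4 and thus a small barrier. Alkyl C2 opposite the carbene looked like an unhappy pairing of strong donors, which the product relieved by putting the weaker side-on alkene there and the hydride opposite bromide. C5 was benzylic and the new alkene could conjugate with the ring, though the ortho methyl twisted the ring and limited that gain. Weighing a strong metal-hydride bond and back-donation against the lost carbon-hydrogen and palladium-carbon bonds, the forecaster called the step about thermoneutral, a touch uphill from the well-stabilised agostic form. At the transition state, Pd4-H5 was pictured as almost finished and C5-H5 as well stretched.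

Now for the calculation. OrbMol v2 aims to copy ωB97M-V/def2-TZVPD; a small network taught at this level on like steps corrected its electronic energies. The energies come first. Gas-phase electronic energy is meant, counted from the starting minimum. The forward step takes a climb of 1.2 kcal/mol to the saddle point. A single starting conformer lies behind the barrier. The guess for the barrier, 4.5 kcal/mol, ended up 3.3 kcal/mol too high. The second minimum sits 6.2 kcal/mol below the first. The guess for end minus start, 1.5 kcal/mol, ended up 7.7 kcal/mol too high. In one direction, forward or back, the barrier is near the error of the method. The electronic energies hold no zero-point energy, while a hydrogen moves in this step.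

The geometry comes next, beginning with the moving hydrogen. At the top of the barrier Pd4-H5 is 1.56 Å, in the final form 1.53 Å. The guess for Pd4-H5 in the transition structure, 1.57 Å, turned out 0.01 Å too long. C5-H5 goes from 1.23 Å in the starting form to 1.61 Å at the top of the barrier. The guess for C5-H5 at the saddle, 1.53 Å, was 0.08 Å too short.

The rest of the frame moves with it. Pd4-C5 is 2.29 Å in the starting form and 2.24 Å at the top of the barrier. In the starting form Pd4-C2 is 2.01 Å, at the top of the barrier 2.11 Å, in the final form 2.28 Å. C2-C5 measures 1.41 Å at the top of the barrier, against 1.48 Å in the starting form and 1.36 Å in the final form. Pd4-Br6 is 2.45 Å in the starting form, 2.51 Å at the top of the barrier and 2.56 Å in the final form. Pd4-C3 is 2.06 Å at the top of the barrier, against 2.10 Å in the starting form and 2.01 Å in the final form. At the top of the barrier the angle C2-Pd4-Br6 comes to 90°; it is 91° in the starting form and 86° in the final form.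

One limit applies to the wider picture. The remaining steps of the cycle were not calculated.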